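Which bonds change in the reaction `C/[N:7]=[C:2](\c1c(F)c(F)c(F)c(F)c1F)[O:5][C:4](C)=O>>C[N:7]([C:2](c1c(F)c(F)c(F)c(F)c1F)=[O:5])[C:4](C)=O`, and how high is its barrier?

Start on the left-hand side, at C2. It carries the pentafluorophenyl ring, a six-membered carbon ring with fluorine on each of its five remaining positions. C2 is double-bonded to N7 and single-bonded to O5. N7 bears a methyl group and has no other substituent. O5 links C2 to C4, the carbonyl carbon of an acetyl group. C4 carries a methyl group and its own carbonyl oxygen, which has no label. N7 and C4 are therefore joined through C2 and O5 alone, and N7 has two carbon neighbours.

Now the right-hand side. N7 has three carbon neighbours: its methyl group, C2 and C4. O5 has one neighbour left, C2, and it is now a carbonyl oxygen there. C2 still holds the pentafluorophenyl ring, and C4 still holds its methyl group and its carbonyl oxygen, so those bonds stay out of the list of changes.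

Comparing the two drawings bond by bond gives that list. N7-C4 forms and O5-C4 breaks. C2-O5 rises to a double bond and C2-N7 drops to a single bond. One bond forms, one bond breaks, and two bonds keep their atoms and change their order. The double bond on C2 thus changes partner from N7 to O5, and the acetyl group changes partner from O5 to N7. The pentafluorophenyl ring and both methyl groups come through unchanged. The question that remains is what it costs to carry C4 across from O5 to N7.

No structure was relaxed in a solvent: each number there rests on single points at the gas-phase geometries and is set against the gas phase; energies are electronic, at B3LYP-D3(BJ)/def2-SVP, the barrier counted from the minimum at the reactant end of the path; 0.5 kcal/mol or less counts as about the same.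

The calculation finds a barrier of 17.1 kcal/mol in the gas phase.

Acetonitrile lowers the barrier by 0.6 kcal/mol in the conductor-like model and lowers it by 1.1 kcal/mol in SMD.

Toluene lowers the barrier by 0.3 kcal/mol in the conductor-like model and lowers it by 1.1 kcal/mol in SMD: the first counts as about the same as in the gas phase.

In the conductor-like model the barrier comes out about the same in acetonitrile and in toluene: 0.3 kcal/mol apart.

By charge is meant the IAO charge.

As drawn, the labelled atoms are N7 and C2 of the carbon-nitrogen double bond, O5 on C2, and the acetyl carbon C4: N7-C4 forms, O5-C4 breaks, C2-O5 rises to a double bond and C2-N7 drops to a single bond.

The labelled atoms bear 0.11 e more charge, whatever its sign, at the transition state than at the reactant end of the path.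

In every 100 steps computed alike whose labelled atoms bear over 0.10 e more charge, signs aside, at the transition state, acetonitrile in the conductor-like model lowers the barrier in 62, raises it in 17 and leaves it about the same in 21: this step belongs to the 62 with the lower barrier; in SMD acetonitrile lowers this step's barrier.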